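I start with the bonds that have to be made and broken, and I write the reaction down to read them off: `C=C[C:9](=O)[CH2:2][C:5](=[O:8])[N:4](C)C>>[O:8]=[C:5]=[CH2:2].C=C[C:9](=O)[N:4](C)C`. One bond forms: N4-C9. Two bonds break: C2-C9 and N4-C5. C2-C5 rises to a double bond. So N4, with its two methyl groups, leaves C5 and ends up on C9. C9 keeps its oxygen and its vinyl group. C5 keeps O8 and stays with C2. One molecule becomes two: `C=C=O` and `C=CC(=O)N(C)C`.

Now the saddle point. There, four of the five labelled atoms form a ring, and C5-O8, a bond that changes only in its computed order, lies outside it. I pin down where the geometries come from. The saddle point and the minima on both sides were optimised at B3LYP-D3(BJ)/def2-SVP. Every other level I use is a single point on those geometries.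

Three questions are open. How high is the barrier at the geometry's own level? What is the reaction energy there? How far does each number differ at the other levels?

I fix the convention before any energy. Barriers are counted from the minimum at the reactant end of the path; unless something else is named they are given in electronic energy, in the gas phase, at B3LYP-D3(BJ)/def2-SVP.

I take the geometry's own level and commit to its numbers. The calculation gives a barrier of 58.7 kcal/mol in electronic energy above the minimum at the reactant end of the path at B3LYP-D3(BJ)/def2-SVP in the gas phase. Between the two ends of the step I have a 26.2 kcal/mol reaction energy in electronic energy between the minima at the two ends of the path at B3LYP-D3(BJ)/def2-SVP in the gas phase.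

Next comes a second level on the same geometries. That single point yields a barrier of 62.1 kcal/mol in electronic energy above the minimum at the reactant end of the path at B3LYP/def2-SVP//B3LYP-D3(BJ)/def2-SVP in the gas phase. For the two ends I write down a 26.5 kcal/mol reaction energy in electronic energy between the minima at the two ends of the path at B3LYP/def2-SVP//B3LYP-D3(BJ)/def2-SVP in the gas phase. How far apart are these two barriers? At B3LYP-D3(BJ)/def2-SVP, in electronic energy, the D3(BJ) dispersion term lowers the barrier, counted from the minimum at the reactant end of the path, by 3.3 kcal/mol.

One level remains, on the same geometries. Here I get a barrier of 58.6 kcal/mol in electronic energy above the minimum at the reactant end of the path at ωB97M-V/def2-TZVP//B3LYP-D3(BJ)/def2-SVP in the gas phase. For the two ends I note a 24.8 kcal/mol reaction energy in electronic energy between the minima at the two ends of the path at ωB97M-V/def2-TZVP//B3LYP-D3(BJ)/def2-SVP in the gas phase. What is the shift in the barrier against the geometry's own level? Going from B3LYP-D3(BJ)/def2-SVP to ωB97M-V/def2-TZVP//B3LYP-D3(BJ)/def2-SVP, in electronic energy in the gas phase, moves the barrier, counted from the minimum at the reactant end of the path, by 0.2 kcal/mol, which counts as about the same.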